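Let us start with what the forecaster has in front of it: the structures, the bonds that change, the level and the medium, and not one number from the calculation. What the saddle point looks like, and what it costs to get there, lie out of its sight. So we write the step on the board as it saw it: `C/[CH:7]=[CH:9]\[CH:5]=[CH2:8].COC(OC)[CH:4]=[O:6]>>COC(OC)[C@H:4]1[C@H:7](C)[CH:9]=[CH:5][CH2:8][O:6]1`. The step drawn here, read from left to right, is a hetero-Diels-Alder reaction of a diene with a heterodienophile. Partner A is `[CH2:8]=[CH:5]/[CH:9]=[CH:7]\C`, which bears C5, C7, C8 and C9, and partner B is `COC([CH:4]=[O:6])OC`, which bears C4 and O6.

We read the drawing slowly. C7 carries the methyl group, C8 is the methylene end, and C9 and C5 are the two inner carbons. C4 is the aldehyde carbon, it bears the dimethoxymethyl group, and O6 is its oxygen. Two bonds form, C7-C4 and C8-O6, so a ring of six atoms closes in the product. C9-C5 rises to a double bond, while C7-C9, C5-C8 and C4-O6 each drop to a single bond.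

Now we follow the forecaster. The forecaster reasoned that the methyl group on C7 would have to tuck toward the inside of the diene on the way to the reactive form. It expected that to cost conformational energy and to add pressure as C7 approaches C4. The forecaster reasoned that the dimethoxymethyl group would pull electron density from C4 and make that carbon the electrophilic end. It expected the C7-C4 contact to be clearly the shorter of the two and the C8-O6 contact to stay looser and more electrostatic. The forecaster judged that a simple diene and a non-activated aldehyde would be intrinsically demanding partners. It expected the methyl group to add to that demand, and it reasoned that bringing two molecules together would add a free-energy penalty. The forecaster concluded that the transition state would be central overall.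

We turn to the calculation and begin at the saddle point. The optimised structure has a single imaginary frequency of 543i cm-1, and the path has a single stage. At the transition state the reacting atoms form a ring of six atoms, and the arrangement is endo. We look at the motion in that mode. C7-C4 makes up 60% of the stretching of the two forming bonds in the imaginary mode, and C8-O6 makes up 40% of the stretching of the two forming bonds in the imaginary mode.

Let us put the two contacts on the board, one at a time. The new carbon-carbon bond comes with a C7-C4 distance of 2.03 Å at the transition state and a C7-C4 distance of 1.54 Å at the product end of the path. The blind forecast of 2.10 Å for C7-C4 at the transition state came out 0.07 Å too long, which counts as a hit. On the carbon-oxygen side we have a C8-O6 distance of 2.05 Å and a C8-O6 distance of 1.41 Å at the product end of the path. The blind forecast of 2.40 Å for C8-O6 at the transition state came out 0.35 Å too long.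

Lengths alone give us only part of the bonding, so we add a second measure. By bond order is meant the Wiberg bond order in the IAO basis, by charge the IAO charge, at B3LYP-D3(BJ)/def2-SVP. For the two new bonds the calculation finds a bond order of 0.47 for C7-C4 at the transition state and a bond order of 0.36 for C8-O6. Along the four carbons of partner A we write down a bond order of 1.44 for C9-C5, a bond order of 1.35 for C7-C9 and a bond order of 1.46 for C5-C8. The carbonyl group of partner B stands at a bond order of 1.43 for C4-O6. How far have the new bonds come? C7-C4 has covered 48% of the way to its product bond order, and C8-O6 has covered 37% of the way to its product bond order. The two forming bonds have made 42% of their change in bond order on average. The blind forecast that the transition state would be central holds: the saddle point is central.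

Next we ask what passes between the two molecules. Partner A has given up 0.22 e of charge at the transition state, and partner B has taken up 0.22 e of charge at the transition state. Beside that we note the frontier orbitals: the gap from the HOMO of partner B to the LUMO of partner A at B3LYP-D3(BJ)/def2-SVP, 6.2 eV, is larger than the gap from the HOMO of partner A to the LUMO of partner B at B3LYP-D3(BJ)/def2-SVP, 5.1 eV.

Now the energies. Energies are given in free energy (low modes after Grimme, 1 M) at ωB97M-V/def2-TZVP//B3LYP-D3(BJ)/def2-SVP in the gas phase and a barrier is counted from the separated molecules, unless something else is named. We take the two ends of the path to begin with, and between them the calculation has a -12.2 kcal/mol reaction energy in free energy (low modes after Grimme, 1 M) between the separate, relaxed molecules of the two sides at ωB97M-V/def2-TZVP//B3LYP-D3(BJ)/def2-SVP in the gas phase. Then we pull the saddle point apart into its two molecules. The electronic distortion energy of partner A at B3LYP-D3(BJ)/def2-SVP in the gas phase, 31.4 kcal/mol, is larger than that of partner B, 15.3 kcal/mol. The 31.4 kcal/mol of electronic energy to distort partner A, the 15.3 kcal/mol of electronic energy to distort partner B and the electronic interaction energy of -25.7 kcal/mol between them add up to the barrier of 21.0 kcal/mol in electronic energy above the separated molecules at B3LYP-D3(BJ)/def2-SVP in the gas phase. For the climb itself the calculation arrives at a 40.9 kcal/mol barrier in free energy (low modes after Grimme, 1 M) above the separated molecules at ωB97M-V/def2-TZVP//B3LYP-D3(BJ)/def2-SVP in the gas phase. The blind forecast of 30.0 kcal/mol for the barrier in free energy (low modes after Grimme, 1 M) above the separated molecules at ωB97M-V/def2-TZVP//B3LYP-D3(BJ)/def2-SVP in the gas phase came out 10.9 kcal/mol too low.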